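Picture yourself in the forecaster's seat. What could it see? Only the drawn structures, `C1=CC[C@@H](c2cccnc2)C=C1` on one side and `C1=CCCC(c2cccnc2)=C1` on the other, the list of bonds that change, and the method and medium of the calculation. What could it not see? Any energy, any length, any bond order. Everything it said had to come out of the drawing.

So look at the drawing with me. The whole step is `c1cncc([C@@H:2]2C[CH:3]=[CH:6][CH:5]=[CH:4]2)c1>>c1cncc([C:2]2=[CH:4][CH:5]=[CH:6][CH2:3]C2)c1`. A six-membered carbon ring carries a pyridyl group on C2, and C2 also carries the hydrogen H2. In the reactant C2 is a saturated carbon, and the diene runs from C4 through C5 and C6 to C3. Now H2-C2 breaks and H2-C3 forms. In the product C2 belongs to the diene and C3 is the saturated carbon that bears the former H2.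

How did the forecaster get from there to its guesses? The forecaster pictured the hydrogen passing from C2 to C3 with no intermediate. It reasoned that the pyridyl group would become conjugated with the diene in the product, and that this should make the step downhill. The forecaster thought that the same group would stabilise the electron distribution at C2 on the way over, which should take something off the barrier. Against that, it reasoned that the ring would have to pucker to bring C3 close to the migrating hydrogen, and it expected this to be costly. For the geometry, the forecaster expected two stretched partial bonds to H2. It reasoned that the downhill energy should leave H2-C2 the shorter of the two. The forecaster judged both partial bonds to be comparably developed, and it concluded that the transition state would be central.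

Now to the calculation, beginning with the geometry. Where does H2 start? The optimised reactant has H2-C2 at 1.11 Å at the reactant end of the path. At the saddle point you find H2-C2 at 1.51 Å at the transition state. On that length, the forecast of 1.40 Å for H2-C2 was 0.11 Å too short, which counts as a hit. And the other partner of the hydrogen? The same structure shows H2-C3 at 1.54 Å. The forecast of 1.46 Å for H2-C3 was 0.08 Å too short, which counts as a hit. Once the shift is complete, the computed path closes with H2-C3 at 1.11 Å at the product end of the path.

What moves at the top of the path? The saddle point has a single imaginary frequency of 1481i cm-1. Within that motion, H2-C2 makes up 53% of the stretching of the two forming and breaking bonds in the imaginary mode, and H2-C3 makes up 47% of the stretching of the two forming and breaking bonds in the imaginary mode.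

How far have the bonds come? One note on definitions: the bond orders are of Wiberg's kind, in the IAO basis and the charges are IAO charges, at B3LYP-D3(BJ)/def2-SVP. The calculation finds H2-C2 with a bond order of 0.44 at the transition state and H2-C3 with a bond order of 0.41. Around the carbon chain it has C2-C4 with a bond order of 1.31, C4-C5 with a bond order of 1.49 and C5-C6 with a bond order of 1.41. The remaining link of the chain is C6-C3 with a bond order of 1.42. For the bonds to the hydrogen, the two forming and breaking bonds have made 48% of their change in bond order on average. As for where the saddle point lies, the blind forecast that the transition state would be central holds: the saddle point is central. About the course of the path, the path has a single stage.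

Does the hydrogen carry charge as it crosses? You go from 0.13 e on H2 at the reactant end of the path to 0.11 e on H2 at the transition state.

That leaves the energies, and you need their convention: what follows is electronic energy at ωB97M-V/def2-TZVP on geometries from B3LYP-D3(BJ)/def2-SVP in the gas phase wherever nothing else is named, with each barrier counted from the reactant at its lowest located minimum. Between the two sides the computation yields a reaction energy of -3.2 kcal/mol in electronic energy between the separate, relaxed molecules of the two sides at ωB97M-V/def2-TZVP//B3LYP-D3(BJ)/def2-SVP in the gas phase. How high is the climb? The saddle point stands for a barrier in electronic energy above the reactant at its lowest located minimum at ωB97M-V/def2-TZVP//B3LYP-D3(BJ)/def2-SVP in the gas phase that comes to 41.5 kcal/mol. Set against that number, the blind forecast of 35.0 kcal/mol for the barrier in electronic energy above the reactant at its lowest located minimum at ωB97M-V/def2-TZVP//B3LYP-D3(BJ)/def2-SVP in the gas phase was 6.5 kcal/mol too low.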